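Read the structures as drawn before asking anything else: `C[C:7](C)([CH:4]=[CH2:6])[O:10][c:2]1c(F)cc2c(=O)cc(-c3ccc(Cc4ccc(OC(F)(F)F)cc4)cc3)[nH][c:9]2[cH:5]1>>C[C:7](C)=[CH:4][CH2:6][C@H:5]1[C:2](=[O:10])C(F)=Cc2c(=O)cc(-c3ccc(Cc4ccc(OC(F)(F)F)cc4)cc3)[nH][c:9]21`. C7 carries two methyl groups, the vinyl group of C4 and C6, and O10. O10 joins C7 to the ring carbon C2, and the ring carbon next to C2 carries fluorine. C5 bears a hydrogen and is bonded to C2 and to C9, and C9 carries the ring nitrogen.

Which bonds must change? C6-C5 forms and C7-O10 breaks. In the product O10-C2 is a carbonyl bond, C4-C7 is a double bond and C6-C4 is a single bond. The drawing shows the Claisen rearrangement of an allyl aryl ether.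

What could be claimed from the drawing alone? The forecaster reasoned that the step would have to pay for the lost conjugation of the benzo ring. It reasoned that the two methyl groups on C7 would weaken the carbon-oxygen bond and stabilise a partial positive charge at C7. The forecaster expected the substituted alkene of the product to help lower the barrier as well. It thought that C5 would attack C6 readily because of its enamine-like character.

And the transition state? The forecaster pictured a dissociative one, with bond breaking ahead of bond making. It reasoned that the tertiary allylic centre would tolerate a wide oxygen-to-carbon separation. The forecaster expected C6-C5 to remain long because the ring should give up its conjugation only reluctantly.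

A claim about lengths needs reference values. The computation shows C7-O10 measuring 1.46 Å at the path's start and C6-C5 at 1.57 Å at the product end. The computed saddle point has C6-C5 of length 2.21 Å and C7-O10 at 2.13 Å in the transition state. The forecast of 2.40 Å for C6-C5 came out 0.19 Å too long. For the carbon-oxygen bond, the guess of 2.30 Å for C7-O10 proved 0.17 Å too long.

How far has each bond changed there? GFN2-xTB yielded the Wiberg bond orders. The forming bond carries a bond order of 0.32 for C6-C5 at the transition state, and the breaking bond carries a bond order of 0.26 for C7-O10. Next come a bond order of 1.46 for O10-C2 and a bond order of 1.38 for C4-C7. The vinyl bond has a bond order of 1.51 for C6-C4. The two ring bonds at C5 have a bond order of 1.21 for C2-C5 and a bond order of 1.22 for C5-C9.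

How high is the saddle point? Behind both geometries and energies stands a neural network potential, OrbMol v2. Counting starts at the minimum on the reactant side, with gas-phase electronic energy, unless said otherwise. This step faces a 30.0 kcal/mol barrier. The blind forecast of 30.0 kcal/mol for the barrier proved right to the printed digit. The path started from one initial conformer.

Where does the step finish? It closes with a 2.5 kcal/mol reaction energy from one end of the path to the other. The potential was built to copy ωB97M-V/def2-TZVPD. One shift fitted to DFT on similar steps lowered the energy of the saddle point by three tenths of a kcal/mol.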